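The reaction as drawn, `CS/[CH:3]=[CH:6]/[CH:1]=[CH2:4].FC(F)[CH:2]=[O:9]>>CS[C@H:3]1[CH:6]=[CH:1][CH2:4][C@H:2](C(F)F)[O:9]1`, joins the diene `[CH2:4]=[CH:1]/[CH:6]=[CH:3]/SC` to the aldehyde `[O:9]=[CH:2]C(F)F`. Its partner reaction brings the same aldehyde to the diene `[CH2:4]=[CH:1]/[CH:6]=[CH:3]/C`. The one change sits on C3, an end of the diene: C3 bears the methylthio group in one member and the methyl group in the other, and C3 is itself an atom that gains a bond. The difluoromethyl group stands on the carbonyl carbon C2, another carbon that gains a bond. Two bonds form, C4-C2 and C3-O9, and they close a ring of six atoms, as in the product `CS[C@H:3]1[CH:6]=[CH:1][CH2:4][C@H:2](C(F)F)[O:9]1`. In that ring C1-C6 has risen to a double bond, while C4-C1, C6-C3 and C2-O9 have dropped to single bonds.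

From these structures the forecaster reasoned that the two fluorines would leave the carbonyl strongly electron-poor. It argued that a donor on C3 should make C4 the most nucleophilic site of the diene. The forecaster pictured a transition state in which C3 would carry a share of positive character while the oxygen was still distant. Methyl was thought to be a weak donor. The lone pairs of sulfur should stabilize that positive character far better, and they should also raise the filled orbital of the diene. The forecaster concluded that the methylthio member would have the lower barrier and guessed a figure for the gap.

Unless the sentence names something else, read every energy as electronic energy at ωB97M-V/def2-TZVP on geometries from B3LYP-D3(BJ)/def2-SVP in the gas phase and every barrier as measured from the separated molecules. The blind forecast that the methylthio member would have the lower barrier holds: the barrier in electronic energy above the separated molecules at ωB97M-V/def2-TZVP//B3LYP-D3(BJ)/def2-SVP in the gas phase for the methyl member, 16.4 kcal/mol, is higher than that for the methylthio member, 13.5 kcal/mol. On the size of the difference, the blind forecast of 3.0 kcal/mol for the gap by which the methylthio member would lie below the other, both barriers taken in electronic energy above the separated molecules at ωB97M-V/def2-TZVP//B3LYP-D3(BJ)/def2-SVP in the gas phase, came out 0.1 kcal/mol too large, which counts as a hit. From one member to the other, the barrier in electronic energy above the separated molecules at ωB97M-V/def2-TZVP//B3LYP-D3(BJ)/def2-SVP in the gas phase of the methyl member lies 2.9 kcal/mol above that of the methylthio member.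

The transition states come next, and for them charges are IAO charges and bond orders are Wiberg bond orders in the IAO basis, at B3LYP-D3(BJ)/def2-SVP. The transition state is early in both members. The varied group stands on C3, and the new bond at that atom is C3-O9. The share of its change in bond order that C3-O9 has made at the transition state of the methyl member, 30%, is larger than that at the transition state of the methylthio member, 22%. Each member can then be read for its two new bonds: C4-C2 is further along than C3-O9 at the transition state of the methylthio member, and at the transition state of the methyl member, C3-O9 is less advanced than C4-C2. The other new bond and its two atoms come into the comparison as well: the two members are about the same in the share of its change in bond order that C4-C2 has made, the charge on C4 and the charge on C2, all at the transition state. The two ends of C3-O9 carry charges of their own: the charge on C3 at the transition state of the methylthio member, -0.14 e, is more negative than that at the transition state of the methyl member, 0.03 e, and the charge on O9 at the transition state of the methyl member, -0.46 e, is more positive than that at the transition state of the methylthio member, -0.50 e.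

The step ends at the ring, and there the reaction energy in electronic energy between the separate, relaxed molecules of the two sides at ωB97M-V/def2-TZVP//B3LYP-D3(BJ)/def2-SVP in the gas phase for the methylthio member, -36.4 kcal/mol, is lower than that for the methyl member, -34.2 kcal/mol. Beside these energies stands a second pair of barriers: the barrier in electronic energy above the separated molecules at B3LYP-D3(BJ)/def2-SVP in the gas phase for the methylthio member, 6.7 kcal/mol, is lower than that for the methyl member, 10.0 kcal/mol.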